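`CCC/[C:3](C)=[S+:5]/[O-:2].CC(C)[C:9]#[CH:7]>>CCC[C@@:3]1(C)[S:5][O:2][CH:7]=[C:9]1C(C)C`

`CCC/[C:3](C)=[S+:5]/[O-:2].c1ccc([C:9]#[CH:7])nc1>>CCC[C@:3]1(C)[S:5][O:2][CH:7]=[C:9]1c1ccccn1`

The two reactions shown share their class: either one, taken from left to right as drawn, is a 1,3-dipolar cycloaddition of a sulfine (a thiocarbonyl oxide) to an alkyne.

The isopropyl member and the 2-pyridyl member share the same sulfine on the left-hand side: C3 carries a methyl and a propyl group and is double-bonded to S5, and S5 is bonded to O2, with a formal positive charge on S5 and a formal negative charge on O2. The partner on the left-hand side of each member is an alkyne, with C7 bearing hydrogen and triple-bonded to C9. The right-hand side of each member is one neutral molecule with a ring of five atoms, running C3, S5, O2, C7, C9. It has two bonds that the left-hand side has not: C3-C9 and O2-C7. None of the bonds of the left-hand side is gone. C3-S5 drops to a single bond, and C9-C7, triple on the left-hand side, is a double bond on the right-hand side. S5 and O2 carry no formal charge on the right-hand side.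

The one changed group stands on C9: an isopropyl group, attached through its central carbon, in the isopropyl member, and a 2-pyridyl group, attached through the ring carbon next to the nitrogen, in the 2-pyridyl member. On the left-hand side this group stands directly on an alkyne carbon whose bonds change. On the right-hand side it stands on the same atom, now a ring atom bonded to C3 and C7. The pyridine nitrogen lies further off, two bonds from C9.

Only the medium changes; the reaction energies stay electronic and at B3LYP-D3(BJ)/def2-SVP; either member's reaction energy is a difference between the separate, relaxed molecules of the two sides: right-hand side less left-hand side; which member has the lower, that is the more negative, reaction energy is said only for differences above 1.0 kcal/mol; the four numbers rest on the structures optimised in the gas phase.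

Taken in the gas phase, the reaction energy is -56.7 kcal/mol in the isopropyl member's case and -63.8 kcal/mol in the 2-pyridyl member's: a difference of 7.1 kcal/mol, and the 2-pyridyl member lies lower.

In a conductor-like polarizable continuum model of acetonitrile the isopropyl member shows a reaction energy of -51.7 kcal/mol, the 2-pyridyl member one of -57.0 kcal/mol; the difference comes to 5.3 kcal/mol, and the lower value belongs to the 2-pyridyl member.

The difference, the 2-pyridyl member's reaction energy less the isopropyl member's, is what a formal exchange would cost or give: the 2-pyridyl member's reaction forwards together with the isopropyl member's backwards.

Putting the conductor-like model of acetonitrile in place of the gas phase shifts the isopropyl member's reaction energy by +5.0 kcal/mol and the 2-pyridyl member's by +6.8 kcal/mol; the difference between the two changes by 1.8 kcal/mol, from -7.1 kcal/mol to -5.3 kcal/mol.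

Within the class (566 counted pairs from 461 reactions), a reaction energy shifts by 4.7 kcal/mol in the median, a difference by 0.5 kcal/mol (sizes only); eight in ten differences change by 1.0 kcal/mol at most; 435 pairs can be ranked in the gas phase, and in the conductor-like model of acetonitrile the ranking is unchanged in 411, reversed in 1 and lost, as too close, in 23; this pair is part of that count.

For one more pair from the class, take the difference as it stands in the gas phase and use that value in the conductor-like model of acetonitrile: eight pairs out of ten stay within 1.0 kcal/mol; in 411 of the 435 ranked pairs the lower member stays the same; for a single reaction energy the median shift is 4.7 kcal/mol, two times the difference's 0.5 kcal/mol or more; the 1.0 kcal/mol reflects how the differences scatter, not how accurate the continuum model is.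

For this pair the rule is off by 1.8 kcal/mol, a miss outside the 1.0 kcal/mol that covers eight pairs in ten; the ranking is the same both times: the 2-pyridyl member lies lower in the gas phase and in the conductor-like model of acetonitrile.

How often such an estimate holds was counted on some computed cases of the class; for further cases it may hold less often.

A basis as small as def2-SVP describes oxidised sulfur poorly. With the geometries unchanged, a better level, ωB97M-V/def2-TZVP, gives gas-phase reaction energies of -45.3 kcal/mol for the isopropyl member and -50.8 kcal/mol for the 2-pyridyl member.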